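`C=N[C:5]([N:4]=[C:7]=O)=[CH2:9].C=[CH2:2]`

Student: In the reaction of ethene with this isocyanate, where along the path do the bonds change, and how high is the top?

Tutor: Look at the ring of six reacting atoms, and walk round it: C2, H2, C9, C5, N4, C7, and back to C2. Every bond that changes lies on this ring. One reactant is `C=N[C:5]([N:4]=[C:7]=O)=[CH2:9]`, in which C5 carries the terminal methylene C9 and also N4, the nitrogen of the isocyanate group, whose carbon is C7. The other reactant is ethene, `C=[CH2:2]`, and it brings the carbon C2 with its hydrogen H2. The product is `C=N/[C:5](=[N:4]/[C:7](=O)[CH:2]=C)[CH3:9]`.

Now read the changes off the drawings. C7-C2 forms, and it makes C7 the carbonyl carbon of an acyl group that holds the vinyl rest. C2-H2 breaks. C9-H2 forms, and C9 turns into a methyl group. Inside the isocyanate partner the double bonds move round: C7-N4 drops to a single bond, C5-N4 rises to a double bond, and C9-C5 drops to a single bond.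

The drawings leave several things open. Where do the atoms stand at the reactant end of the path? Where does the transition state lie? Do the bonds change in one go or in separate stages? Which of the bonds at C2 has come further at the top? How high is the barrier?

Two conventions are needed for the walk. On the one hand, by bond order is meant the Wiberg bond order in the IAO basis. On the other hand, what follows is electronic energy at B3LYP-D3(BJ)/def2-SVP in the gas phase wherever nothing else is named, with each barrier counted from the complex of the two partners.

Begin at the reactant end and look at three distances: H2 to its own carbon C2, H2 to C9 across the ring, and C2 to the isocyanate carbon C7. In the calculation, at 1% of the stretch of the path in which the bonds change the electronic energy at B3LYP-D3(BJ)/def2-SVP in the gas phase is 16.3 kcal/mol above the complex of the two partners, with C9-H2 at 2.02 Å (bond order 0.03), C7-C2 at 2.36 Å (0.07), C2-H2 at 1.08 Å (0.91).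

Next comes the top of the path. As for its place, the transition state lies at 56% of the stretch of the path in which the bonds change. On the overall shape, along the path the bonds change in one stage. For the two new bonds, at the transition state, C7-C2 is further along than C9-H2, and for the two bonds at C2, at the transition state, C2-H2 is less advanced than C7-C2. The height at this point comes out as a barrier of 42.4 kcal/mol in electronic energy above the complex of the two partners at B3LYP-D3(BJ)/def2-SVP in the gas phase. A single-point energy on the same geometry gives a barrier of 48.0 kcal/mol in electronic energy above the complex of the two partners at ωB97M-V/def2-TZVP//B3LYP-D3(BJ)/def2-SVP in the gas phase.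

Now go past the top and ask the same thing again: to which carbon does H2 belong, and how close has C2 come to C7? The computed path has the answer: at 75% of the stretch of the path in which the bonds change the electronic energy at B3LYP-D3(BJ)/def2-SVP in the gas phase is 23.7 kcal/mol above the complex of the two partners, with C9-H2 at 1.15 Å (bond order 0.77), C7-C2 at 1.69 Å (0.82), C2-H2 at 1.72 Å (0.12).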